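Start with what the forecaster could see: the structures, the two bonds that change, the method and the medium. It could see no number from the calculation, and you stand in the same place now. Here is the step: `[Cl:6][c:9]1nc2n(c1S(=O)(c1c3c(nccc3)n(c1)[C@@H]1CNCC1)=O)ccs2.c1cc[n-:5]c1>>c1cc[n:5](c1)-[c:9]1nc2sccn2c1S(=O)(=O)c1c2cccnc2n(c1)[C@H]1CCNC1.[Cl-:6]`. In the substrate, C9 bears Cl6 and stands next to the carbon with the sulfonyl group, while N5 is the charged nitrogen of the pyrrolide. C9-N5 forms and C9-Cl6 breaks.

The change drawn is an attack of an anion at an aromatic carbon that bears a halogen.

What would you reason from these structures? The forecaster argued that the ring nitrogen beside C9 would withdraw electron density, and that the sulfonyl group would stabilise charge on the neighbouring carbon. It judged that this five-membered ring would accept charge less well than a nitro-substituted benzene ring. The forecaster pictured a transition state with C9-N5 clearly formed but longer than in the product. C9-Cl6 was expected to stretch beyond its normal length, since the ring taking up charge should assist the departure of chloride. And the barrier? The forecaster reasoned that the pyrrolide would bind against ring hydrogens or the sulfonyl region, and that part of this binding would be lost on reaching C9. It argued that the activated ring and the bare anion in the gas phase should offset that cost.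

Now to the calculation: values are gas-phase electronic energy, counted from the complex of the two partners. OrbMol v2 (a neural network potential) gave energies and geometries.

How high is the climb? From the calculation comes a barrier of 20.0 kcal/mol. The blind guess of 18.0 kcal/mol for the barrier turned out 2.0 kcal/mol too low. Across the whole step there is a -24.2 kcal/mol reaction energy, between the two end minima, the products lying together as one complex. A single conformer and arrangement of the partners was followed, and a lower one may exist.

What does the transition state look like? GFN2-xTB provided both the charges and the Wiberg bond orders. For the forming bond, the computed structures show a C9-N5 separation of 1.40 Å at the product end of the path and a C9-N5 distance of 1.94 Å at the saddle point. The forecast of 1.85 Å for C9-N5 lay 0.09 Å too short. That same bond carries a C9-N5 bond order of 0.42.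

Where does the charge go? The substrate has taken up electron density at the transition state, and the pyrrolide has given up electron density at the transition state.

Now C9-Cl6, the bond that breaks. The saddle point has a C9-Cl6 bond order of 0.94 at the saddle point. Set side by side, the optimised structures give C9-Cl6 of length 1.71 Å at the reactant end of the path and a C9-Cl6 distance of 1.76 Å at the saddle. The guess of 2.15 Å for C9-Cl6 proved 0.39 Å too long. The potential aims to copy ωB97M-V with def2-TZVPD. The energy of the saddle point was lowered by three tenths of a kcal/mol, to agree with DFT on similar steps.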